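Read off the drawing, `C/[N:9]=[C:6](\C1OCCO1)[O:8][c:5]1ccccc1>>C[N:9]([C:6](C1OCCO1)=[O:8])[c:5]1ccccc1`, the reacting atoms carry these groups: a methyl group on N9, a dioxolane ring on C6, and a phenyl ring on O8. As drawn, from left to right, this step is a Chapman rearrangement.

The reactant, `C/[N:9]=[C:6](/[O:8][c:5]1ccccc1)C1OCCO1`, is an aryl imidate. C6 has three partners: N9 through a double bond, O8 through a single bond, and a carbon of the dioxolane. The dioxolane is a five-membered ring of two oxygens and three carbons. The ring carbon between its two oxygens is the point of attachment to the rest of the molecule. N9 has two partners, C6 and the carbon of its methyl group. O8 also has two partners, C6 and C5, and C5 is a carbon of the phenyl ring. The phenyl ring has six carbons and one substituent. Reactant and product are neutral isomers, and neither is drawn with a formal charge.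

Four bonds change in this step, all among C5, O8, C6 and N9. C5-N9 forms. C5-O8 breaks. O8-C6 rises to a double bond, and C6-N9 drops to a single bond. The methyl group and the dioxolane ring keep all their own bonds, and C5 stays in the phenyl ring.

What is new in the product, `C[N:9]([C:6](=[O:8])C1OCCO1)[c:5]1ccccc1`, is a tertiary amide: O8 is now a carbonyl oxygen on C6, and N9 bears the phenyl ring through C5, beside its methyl group and C6.

On geometries from B3LYP-D3(BJ)/def2-SVP throughout: electronic energies in the gas phase, with barriers from the reactant at its lowest located minimum. 40.8 kcal/mol at B3LYP/def2-SVP, 40.9 kcal/mol at B3LYP-D3(BJ)/def2-SVP: this step's barrier moves by +0.1 kcal/mol between the two. Its class, 102 steps computed alike, has a median of -0.3 kcal/mol for that change, with eight of ten from -1.2 kcal/mol to +0.2 kcal/mol: this step lies inside that span. Between B3LYP/def2-SVP and B3LYP-D3(BJ)/def2-SVP the class's median move is small, -0.3 kcal/mol: on a next step of this class computed alike it is the allowance that counts: 0.9 kcal/mol around the barrier at B3LYP/def2-SVP with the median added, as in eight of ten or more of these steps. Tried on this step: 40.5 kcal/mol expected, 40.9 kcal/mol found at B3LYP-D3(BJ)/def2-SVP: off by 0.4 kcal/mol, inside the allowance.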